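`C[C:3](=O)[CH:2](N)[CH:5]=[C:7]=N`

The forecaster thought first of a shift of the acetyl group from one end of a three-carbon unit to the other. The forecaster reasoned that the carbonyl pi system of the migrating group could bridge both termini at the transition state, so that the migration would be spared the full penalty of a plain alkyl shift. The forecaster argued that the amino nitrogen on C2 would steady the electron deficiency developing there as the old bond lengthens. It reasoned that C7 should welcome the incoming acyl carbon. Both effects were expected to bring the barrier down, although the forecaster thought that breaking a carbon-carbon sigma bond in a small cyclic arrangement would remain costly. The forecaster expected an energy release, since the cumulated reactant should sit high and the conjugated product should sit low. The forecaster concluded that the transition state would be early, with the old bond stretched and the new bond expected to be the longer of the two.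

Now the drawn structures, for my own reference. The reactant is `C[C:3](=O)[CH:2](N)[CH:5]=[C:7]=N` and the product is `[H]/N=[C:7]([C:3](C)=O)\[CH:5]=[CH:2]\N`. In the reactant the acetyl carbon C3 is bonded to C2, which also carries the amino group. C2 is bonded to C5, and C5 is doubly bonded to C7, the middle carbon of the cumulated unit that finishes with nitrogen. Between the two pictures C3-C7 forms and C3-C2 breaks. C5-C2 rises to a double bond. C7-C5 drops to a single bond. The reacting atoms C3, C2, C5 and C7 make a ring of four atoms at the saddle point.

Geometry of that ring: the calculation gives 1.89 Å for C3-C7 and 1.90 Å for C3-C2 at the transition state. A note on definitions before going on: bond orders are Wiberg bond orders in the IAO basis and charges are IAO charges, at B3LYP-D3(BJ)/def2-SVP on the data set's geometries. At the saddle point the calculation finds C3-C7 with a bond order of 0.44 at the transition state and C3-C2 with a bond order of 0.46. On how far each has changed: C3-C7 has made 47% of its change in bond order, and C3-C2 has made 51% of its change in bond order. The two carbon-carbon bonds of the backbone appear as C5-C2 with a bond order of 1.17 and C7-C5 with a bond order of 1.23. The calculation also gives a synchronicity of 0.96 at the transition state. For the charges it gives 0.34 e on C3 at the transition state and 0.13 e on C7.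

Next question: how high is the saddle point? The convention for what comes next: unless something else is named, an energy here is an electronic energy at B3LYP-D3/TZVP in the gas phase, and a barrier is counted from the reactant as the data set optimised it on its own. The energies are the RGD1 data set's own, at B3LYP-D3/TZVP; the set assigned the saddle point to this reaction with a trained classifier and reports no path followed from it at a DFT level; bond orders and charges are ours, at B3LYP-D3(BJ)/def2-SVP on the data set's geometries. For the forward direction the calculation gives a barrier in electronic energy at B3LYP-D3/TZVP in the gas phase (above the reactant as the data set optimised it on its own) that comes to 64.1 kcal/mol. For the balance between the two sides it gives a reaction energy in electronic energy at B3LYP-D3/TZVP in the gas phase (between the molecules of the two sides, each as the data set optimised it on its own) that comes to -16.7 kcal/mol. The way back has an 80.8 kcal/mol reverse barrier in electronic energy at B3LYP-D3/TZVP in the gas phase (above the product as the data set optimised it on its own).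

Now item by item. On the barrier: the blind forecast of 27.0 kcal/mol for the barrier in electronic energy at B3LYP-D3/TZVP in the gas phase (above the reactant as the data set optimised it on its own) was 37.1 kcal/mol too low. On the new bond: the blind forecast of 2.25 Å for C3-C7 at the transition state was 0.36 Å too long. On the old bond: the forecast of 2.05 Å for C3-C2 was 0.15 Å too long, which counts as a hit. On the look of the saddle point: the blind forecast that the transition state would be early does not hold: this is a central transition state.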